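`C[C@@:9]1(c2ccccc2F)[CH:8]=[CH:3][CH2:5]1`

Start with what sits on the ring, and you will see that one carbon carries all the substituents. That carbon is C9: it bears a methyl group and a phenyl ring with a fluorine at the ortho position, and it has no hydrogen. Here is the reaction as drawn: `C[C@@:9]1(c2ccccc2F)[CH:8]=[CH:3][CH2:5]1>>C/[C:9](c1ccccc1F)=[CH:8]/[CH:3]=[CH2:5]`. The step drawn here, read from left to right, is an electrocyclic ring opening of a cyclobutene.

What does the reactant look like around its ring? The ring runs from C9 to C8, on to C3, on to C5 and back to C9. C8 and C3 each carry one hydrogen and share the ring's double bond. C5 is a methylene group, bonded to C3 and to C9. C9 has four different groups on it, and the drawing gives it a defined configuration.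

Which bond breaks? It is C9-C5, the single bond between the substituted carbon and the methylene group. What happens to the other three ring bonds? C9-C8 rises to a double bond, C3-C5 rises to a double bond, and C8-C3 drops to a single bond.

The product is an open-chain diene. C9 now bears the methyl and aryl groups on its double bond to C8, and C5 is a methylene end doubly bonded to C3. The new C9-C8 double bond has a defined geometry as drawn, with the methyl group trans to C3 and the aryl group cis to it.

Electronic energies in the gas phase, barriers from the reactant at its lowest located minimum; both levels on geometries from B3LYP-D3(BJ)/def2-SVP. Between B3LYP-D3(BJ)/def2-SVP and ωB97M-V/def2-TZVP this step's barrier moves by +4.0 kcal/mol: from 34.0 kcal/mol to 38.0 kcal/mol. In its class, 208 steps computed alike, the same change comes to +3.4 kcal/mol in the median and to between +1.7 kcal/mol and +4.7 kcal/mol in eight of ten: this step lies inside that span. The barrier at B3LYP-D3(BJ)/def2-SVP with the class's median added came within 1.7 kcal/mol of the barrier at ωB97M-V/def2-TZVP in eight of ten or more of these steps: allow for as much on a next step of the class. For this step too the sum came within the allowance: 37.4 kcal/mol, 0.6 kcal/mol from its barrier at ωB97M-V/def2-TZVP.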